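The forecaster reasoned from `N#Cc1cccc([N:6]=[N+:5]=[N-:1])c1.C/[CH:4]=[CH:2]/[N+](=O)[O-]>>C[C@@H:4]1[N:1]=[N:5][N:6](c2cccc(C#N)c2)[C@H:2]1[N+](=O)[O-]` that the nitro group on C2 should make C4 the electrophilic carbon. As drawn, from left to right, this step is a 1,3-dipolar cycloaddition of an azide to an alkene. Partner A is `N#Cc1cccc([N:6]=[N+:5]=[N-:1])c1`, which bears N1, N5 and N6, and partner B is `C/[CH:4]=[CH:2]/[N+](=O)[O-]`, which bears C2 and C4. N6 carries the aryl ring with its cyano group, and N1 is the terminal nitrogen of the azide chain. C2 carries the nitro group and C4 the methyl group. Two bonds must form, N6-C2 and N1-C4, and they close a ring of five atoms.

What has to be known before anyone can judge this step? Three things: how high the barrier is, how long the two new bonds are at the transition state, and where that state stands on the path.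

The forecaster mistook N1 for the nucleophilic end of the azide and N6 for the weaker end, though in an azide the nucleophilic end is the substituted nitrogen, here N6. On that mistaken premise, the forecaster pictured electrons passing from a filled orbital on N1 into an empty orbital on C4. N1-C4 should therefore be the shorter of the two forming bonds at the transition state. N6-C2 should trail it and should close only once bonding to N6 quenches the new charge on C2. The forecaster argued that the cyano group would make the azide less nucleophilic and would raise the barrier. The forecaster judged that the nitro group should keep that barrier in check. The forecaster assumed that the dipole would lose little geometry and that bond formation would be only partly advanced. It concluded that the transition state should be central.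

Now the calculation, one question at a time. Does the path pause anywhere between the partners and the ring? Along the path the bonds change in one stage. The saddle point on the way has a single imaginary frequency of 393i cm-1.

How high is that saddle point? The level is ωB97M-V/def2-TZVP//B3LYP-D3(BJ)/def2-SVP in the gas phase, the energies are given in electronic energy and a barrier is counted from the complex of the two partners, unless something else is named. The calculation gives a barrier of 27.6 kcal/mol above the complex of the two partners, in electronic energy at ωB97M-V/def2-TZVP//B3LYP-D3(BJ)/def2-SVP in the gas phase. The blind forecast of 16.0 kcal/mol for the barrier in electronic energy above the complex of the two partners at ωB97M-V/def2-TZVP//B3LYP-D3(BJ)/def2-SVP in the gas phase lies 11.6 kcal/mol under the calculated value. What stands at the other end of the path? The step closes with a -22.4 kcal/mol reaction energy between the minima at the two ends of the path, in electronic energy at ωB97M-V/def2-TZVP//B3LYP-D3(BJ)/def2-SVP in the gas phase.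

Next, the atoms at the saddle point. Take the bond at N6: the optimised structure has N6-C2 at 2.12 Å at the transition state. The forecast of 2.45 Å for N6-C2 is 0.33 Å longer than the calculated value. At C4, the same structure has N1-C4 at 2.02 Å. The forecast of 2.05 Å for N1-C4 is 0.03 Å longer than the calculated value and counts as a hit. For scale, the drawn product has N6-C2 at 1.43 Å at the product end of the path and N1-C4 at 1.48 Å.

How much bond stands behind those distances? Bond orders are Wiberg bond orders in the IAO basis and charges are IAO charges, at B3LYP-D3(BJ)/def2-SVP. The saddle point has N6-C2 with a bond order of 0.33 at the transition state and N1-C4 with a bond order of 0.43. N6-C2 has covered 32% of the way to its product bond order, and N1-C4 has covered 43% of the way to its product bond order. On average the two forming bonds stand at 38% of their change in bond order, with a synchronicity of 0.85 at the transition state.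

What of the bonds that the partners bring along? At the same point the calculation has N6-N5 with a bond order of 1.40 at the transition state, C2-C4 with a bond order of 1.44 and N5-N1 with a bond order of 2.07.

And what moves as the system crosses the saddle point? N6-C2 makes up 37% of the stretching of the two forming bonds in the imaginary mode, and N1-C4 makes up 63% of the stretching of the two forming bonds in the imaginary mode.

With all this in hand, one question remains: where on the path does the transition state stand? The blind forecast that the transition state would be central does not hold: the transition state is early.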